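`CC(C)C/[N:4]=[C:8](\C)[N:2]=[N+:5]=[N-:1]`

Start with the left-hand structure and read it atom by atom. N4 carries an isobutyl group and stands in a double bond to C8. What else sits on C8? A methyl group, and then N2, the inner end of the azide chain. That chain runs from N2 through N5 to N1, with a formal plus charge on N5 and a formal minus charge on N1, the terminal atom. Two atoms deserve your eye: N4 on the carbon-nitrogen double bond, and N1 at the tip of the azide. Here is the step as drawn: `CC(C)C/[N:4]=[C:8](\C)[N:2]=[N+:5]=[N-:1]>>CC(C)C[n:4]1[c:8](C)[n:2][n:5][n:1]1`. The step drawn here, read from left to right, is an azide-tetrazole ring closure.

Now compare the two sides. The right-hand structure holds a five-membered ring of four nitrogens and one carbon. The methyl group stays on C8 and the isobutyl group stays on N4, as you can check from the labels. By bond order is meant the Wiberg bond order in the IAO basis, by charge the IAO charge. Which bonds must change to get from left to right? N4-N1 forms, and it closes the ring. N4-C8 drops to a single bond. C8-N2 gains double-bond character, and N2-N5 drops to a single bond. No bond is drawn as broken.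

That leaves you with some open questions. Does the path run in one stage or in several? Where on it does the transition state lie? How high is it? And how far has the new bond come at that point?

For these you need energies. What follows is electronic energy at B3LYP-D3(BJ)/def2-SVP in the gas phase wherever nothing else is named, with each barrier counted from the minimum at the reactant end of the path. Take the stages: the path runs in one stage. Next, the place of the transition state. The transition state comes at 31% of the stretch of the path in which the bonds change. Judged by how far the bond changes have come, the transition state is early. At that point, keep your eye on the gap between N4 and N1, the two atoms of the ring-closing bond. 31% into the stretch of the path in which the bonds change, the electronic energy at B3LYP-D3(BJ)/def2-SVP in the gas phase stands at 13.7 kcal/mol above the minimum at the reactant end of the path; N4-N1 is 2.20 Å long (bond order 0.32). And the height? The calculation finds a 13.7 kcal/mol barrier in electronic energy above the minimum at the reactant end of the path at B3LYP-D3(BJ)/def2-SVP in the gas phase. Beside it stands a 14.2 kcal/mol barrier in electronic energy above the minimum at the reactant end of the path at ωB97M-V/def2-TZVP//B3LYP-D3(BJ)/def2-SVP in the gas phase.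

Now move on past the top of the path and stay with the same pair of atoms. Where does the new bond pass the middle of its change? N4-N1 reaches half of its change at 58% of the stretch of the path in which the bonds change. Go on once more along the path, to a place beyond that one. Look again at N4 and N1 and at the energy there, and hold the length and the bond order beside what you saw at the top.

73% into the stretch of the path in which the bonds change, the electronic energy at B3LYP-D3(BJ)/def2-SVP in the gas phase stands at 3.6 kcal/mol above the minimum at the reactant end of the path; N4-N1 is 1.71 Å long (bond order 0.83). At 73% of that stretch the path is not yet at its end: the energy there lies 20.9 kcal/mol above the minimum at the product end of the path. The calculation finds a reaction energy in electronic energy between the minima at the two ends of the path at B3LYP-D3(BJ)/def2-SVP in the gas phase that comes to -17.3 kcal/mol.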